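`C[O:2][C:1](=[O:9])/[C:7](C)=N\O`

A: Take the bonds in turn. C1-C7 breaks, C1-O2 breaks, and C7-O2 forms. The starting ester is `C[O:2][C:1](=[O:9])/[C:7](C)=N\O`.

B: So the carbonyl carbon C1 is cut from both of its single-bonded neighbours, and the methoxy oxygen O2 ends up on the oxime carbon C7.

A: Yes. C1 leaves with O9 as `[O+:9]#[C-:1]`, and what remains is `C[O:2]/[C:7](C)=N\O`. The methyl group on C7 and the oxime unit are drawn the same on both sides.

B: What do the reacting atoms look like at the saddle point?

A: C1, O2 and C7 form a three-membered ring there. O9 is attached to C1 and stands outside that ring.

B: Where were the structures optimised?

A: The saddle point and the minima on both sides were optimised at B3LYP-D3(BJ)/def2-SVP. Every other level is a single point on those structures.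

B: Then the open questions are these. How high is the barrier at each level? What does the dispersion term do to it? How does the number differ at the other functional with its own basis set?

A: A convention before any energy: unless something else is named, an energy here is an electronic energy at B3LYP-D3(BJ)/def2-SVP in the gas phase, and a barrier is counted from the minimum at the reactant end of the path.

B: Start with the level of the optimisation.

A: There the extrusion has a barrier in electronic energy above the minimum at the reactant end of the path at B3LYP-D3(BJ)/def2-SVP in the gas phase that comes to 72.3 kcal/mol.

B: And with the dispersion term left out?

A: That single point yields a barrier in electronic energy above the minimum at the reactant end of the path at B3LYP/def2-SVP//B3LYP-D3(BJ)/def2-SVP in the gas phase that comes to 72.1 kcal/mol.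

B: Then the third level.

A: It returns a barrier in electronic energy above the minimum at the reactant end of the path at M06-2X/def2-TZVP//B3LYP-D3(BJ)/def2-SVP in the gas phase that comes to 75.4 kcal/mol.

B: What about the reaction energies, in the same order of levels?

A: The level of the optimisation has a reaction energy in electronic energy between the minima at the two ends of the path at B3LYP-D3(BJ)/def2-SVP in the gas phase that comes to 16.4 kcal/mol.

B: Go on.

A: Next comes a reaction energy in electronic energy between the minima at the two ends of the path at B3LYP/def2-SVP//B3LYP-D3(BJ)/def2-SVP in the gas phase that comes to 15.5 kcal/mol, and then a reaction energy in electronic energy between the minima at the two ends of the path at M06-2X/def2-TZVP//B3LYP-D3(BJ)/def2-SVP in the gas phase that comes to 10.0 kcal/mol.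

B: Now the shifts in the barrier against the level of the optimisation. What of the dispersion term?

A: At B3LYP-D3(BJ)/def2-SVP, in electronic energy, the D3(BJ) dispersion term moves the barrier, counted from the minimum at the reactant end of the path, by 0.2 kcal/mol, which counts as about the same.

B: And the third level?

A: In electronic energy in the gas phase, the change from B3LYP-D3(BJ)/def2-SVP to M06-2X/def2-TZVP//B3LYP-D3(BJ)/def2-SVP raises the barrier, counted from the minimum at the reactant end of the path, by 3.2 kcal/mol.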